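Student: In `O=[N+]([O-])[C@H]1[C@H](C2CC2)[C@:1]2(C3CC3)[N:5]=[N:8][C@H:3]1[N:6]=[N:9]2>>O=[N+]([O-])[C@H]1[C@H](C2CC2)[C:1](C2CC2)=[N:5][N:8]=[CH:3]1.[N:9]#[N:6]`, how high is the barrier, and what does the transition state look like?

Tutor: On seeing these structures, the forecaster reasoned that the departing dinitrogen should be an exceptionally stable small molecule. The ring left behind should also gain conjugation between its two carbon-nitrogen double bonds, so the forecaster judged the step to be strongly downhill.

Let us read the drawing with the same care. C1 and C3 are the two bridgeheads. Three bridges join them: the N5-N8 unit, the N6-N9 unit, and a pair of carbons, one with a nitro group and one with a cyclopropyl group. C3-N6 and N9-C1 break, and the N6-N9 unit leaves as dinitrogen. N6-N9 rises to a triple bond. C3-N8 and C1-N5 gain double-bond character, and N5-N8 drops to a single bond. What remains is a six-membered ring.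

The forecaster argued that so strongly downhill a step should have an early transition state. It reasoned that both breaking bonds should be stretched only moderately at that point. The forecaster concluded that the barrier should stay low too.

The two bridgeheads also differ. C1 is quaternary and carries a cyclopropyl group. C3 carries a hydrogen and stands next to the carbon with the nitro group. The forecaster reasoned that the cyclopropyl group should help carry positive or radical character at C1. The nitro group should withdraw density near C3. The forecaster concluded that N9-C1 should be stretched further than C3-N6 at the transition state.

The step drawn here, read from left to right, is a retro-Diels-Alder loss of dinitrogen from the bridged adduct of an azine and an alkene or allene.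

Now to the calculation. Energies are given in electronic energy at ωB97M-V/def2-TZVP//B3LYP-D3(BJ)/def2-SVP in the gas phase and a barrier is counted from the reactant at its lowest located minimum, unless something else is named. For the whole step it gives a reaction energy of -36.8 kcal/mol between the separate, relaxed molecules of the two sides, in electronic energy at ωB97M-V/def2-TZVP//B3LYP-D3(BJ)/def2-SVP in the gas phase. The climb to the transition state comes out as a 10.6 kcal/mol barrier above the reactant at its lowest located minimum, in electronic energy at ωB97M-V/def2-TZVP//B3LYP-D3(BJ)/def2-SVP in the gas phase. The blind forecast of 18.0 kcal/mol for the barrier in electronic energy above the reactant at its lowest located minimum at ωB97M-V/def2-TZVP//B3LYP-D3(BJ)/def2-SVP in the gas phase lies 7.4 kcal/mol over the calculated value.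

That saddle point has a single imaginary frequency of 507i cm-1. Now the bond at C3: the path has C3-N6 measuring 1.48 Å at the reactant end of the path and C3-N6 measuring 1.78 Å at the transition state. The forecast of 2.05 Å for C3-N6 is 0.27 Å longer than the calculated value. The bond at C1 has N9-C1 measuring 1.49 Å at the reactant end of the path and N9-C1 measuring 1.80 Å at the transition state. The forecast of 2.18 Å for N9-C1 is 0.38 Å longer than the calculated value.

Let us turn from distances to electrons. By bond order is meant the Wiberg bond order in the IAO basis, by charge the IAO charge, at B3LYP-D3(BJ)/def2-SVP. The two breaking bonds stand at a C3-N6 bond order of 0.60 at the transition state and an N9-C1 bond order of 0.56. The leaving unit has an N6-N9 bond order of 2.33. In the ring that stays, the optimised structure has a C3-N8 bond order of 1.26, a C1-N5 bond order of 1.23 and an N5-N8 bond order of 1.56.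

Along the reaction coordinate, the path runs in one stage, and along the path N9-C1 and C3-N6 change together. Of the stretching of the two breaking bonds in the imaginary mode, C3-N6 makes up 55%. In terms of progress, C3-N6 has made 38% of its change in bond order at the transition state, and N9-C1 has made 40% of its change in bond order. The two breaking bonds have made 39% of their change in bond order on average. On the position of the saddle point along the path: the blind forecast that the transition state would be early holds: the transition state is early.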